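`COC[N:3]=[N+:1]=[N-:6].CO[C:2](C)=[CH2:4]`

Five atoms make up the ring in which the bonds change, the three nitrogen atoms N3, N1 and N6 and the two carbon atoms C2 and C4 of `COC[N:3]=[N+:1]=[N-:6].CO[C:2](C)=[CH2:4]>>COC[N:3]1[N:1]=[N:6][C@:2](C)(OC)[CH2:4]1`. Two bonds form as this ring closes: N3-C4 and N6-C2. N3-N1 drops to a single bond, and C4-C2 drops to a single bond. In the alkene partner `[CH2:4]=[C:2](C)OC`, C2 carries a methyl and a methoxy group, and C4 is a methylene end.

The case under discussion turns on one change. The nitrogen chain `COC[N:3]=[N+:1]=[N-:6]`, the methoxymethyl member, is exchanged for `C=C[N:3]=[N+:1]=[N-:6]`, the vinyl member, and the alkene stays as it is. In the methoxymethyl member N3 is bonded to a saturated carbon that carries the methoxy oxygen. In the vinyl member N3 is bonded to a carbon of a double bond. The varied group therefore stands directly on a reacting atom, one that takes on a new bond. N6 lies at the other end of the nitrogen chain.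

Two questions are open. What does the exchange do to the barrier, and does it alter the new bond at N3, the one at N6, or both?

Energies are given in electronic energy at ωB97M-V/def2-TZVP//B3LYP-D3(BJ)/def2-SVP in the gas phase and a barrier is counted from the separated molecules, unless something else is named. For this pair of reactions, from the vinyl member to the methoxymethyl member the barrier in electronic energy above the separated molecules at ωB97M-V/def2-TZVP//B3LYP-D3(BJ)/def2-SVP in the gas phase goes down by 1.4 kcal/mol, from 27.7 kcal/mol to 26.3 kcal/mol.

The transition states are the place to look for an answer. Bond orders are Wiberg bond orders in the IAO basis, at B3LYP-D3(BJ)/def2-SVP. The group stands on N3, and N3-C4 is therefore the bond to take up, with N6-C2 beside it. How long is each in the two structures? In the optimised geometries, N6-C2 at the transition state of the methoxymethyl member, 2.21 Å, is longer than N3-C4, 2.12 Å. For the other member, N3-C4 at the transition state of the vinyl member, 2.14 Å, is shorter than N6-C2, 2.20 Å.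

How far have the new bonds come in terms of bond order? For the one member the calculation states that N3-C4 and N6-C2 are about equally far along at the transition state of the methoxymethyl member. Where on the path do the two saddle points stand? Here the transition state is early in both members. Setting the two structures side by side, the two members are about the same in the N3-C4 distance, the N6-C2 distance, the mean share of their change in bond order that the two forming bonds have made and the synchronicity, all at the transition state.

The step ends in the closed rings `COCN1C[C@@](C)(OC)N=N1` and `C=CN1C[C@](C)(OC)N=N1`, and the energy of that end point can be compared as well. At this end of the path, the reaction energy in electronic energy between the separate, relaxed molecules of the two sides at ωB97M-V/def2-TZVP//B3LYP-D3(BJ)/def2-SVP in the gas phase for the methoxymethyl member, -29.4 kcal/mol, is higher than that for the vinyl member, -30.8 kcal/mol.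

Beside the first pair of barriers stands a second: the barrier in electronic energy above the separated molecules at B3LYP-D3(BJ)/def2-SVP in the gas phase for the methoxymethyl member, 18.8 kcal/mol, is lower than that for the vinyl member, 20.3 kcal/mol.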